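Which bonds have to be made and which broken between the labelled atoms of `Cl[C:6]#[N+:2][N-:1]c1ccccc1.[CH2:9]=[CH2:7]>>Cl[C:6]1=[N:2][N:1](c2ccccc2)[CH2:7][CH2:9]1`?

The step drawn here, read from left to right, is a 1,3-dipolar cycloaddition of a nitrile imine to an alkene.

Two bonds form, C6-C9 and N1-C7. No bond is broken outright, and each molecule keeps all its atoms.

What are the two molecules? The first, `Cl[C:6]#[N+:2][N-:1]c1ccccc1`, is an open chain running from chlorine through C6 and N2 to N1, with a phenyl group on N1. C6 carries the chlorine and is triple-bonded to N2. N2 bears a formal positive charge and N1 a formal negative charge. The second, `[CH2:9]=[CH2:7]`, is ethene: C7 and C9 are joined by a double bond, and each is a methylene end with two hydrogens and no other group.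

Which end meets which? C6, the carbon with the chlorine, bonds to C9. N1, the nitrogen with the phenyl group, bonds to C7. The two ends of ethene are alike as drawn, so only the labels tell C7 from C9.

What becomes of the bonds already there? C6-N2 is triple as drawn in the nitrile imine and double in the product. C9-C7 drops to a single bond. N2-N1 is drawn single on both sides of the arrow.

What is new in the product? `Cl[C:6]1=[N:2][N:1](c2ccccc2)[CH2:7][CH2:9]1` holds a new ring of five atoms and no formal charge. C6 bears its chlorine beside a ring double bond to N2, and N1 bears its phenyl group and the new bond to C7.

Barriers from the complex of the two partners, in electronic energy, in the gas phase, on geometries optimised at B3LYP-D3(BJ)/def2-SVP. The two molecules first bind to a complex that lies 2.6 kcal/mol below them at M06-2X/def2-TZVP; from the separated molecules the saddle point stands at 4.1 kcal/mol: the barriers here count from the complex, where the climb starts.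

Between M06-2X/def2-TZVP and ωB97M-V/def2-TZVP this step's barrier moves by -1.0 kcal/mol: from 6.7 kcal/mol to 5.7 kcal/mol. The class's own record, 285 steps computed alike: a median move of -1.0 kcal/mol, eight of ten from -1.4 kcal/mol to -0.5 kcal/mol: this step lies inside that span. For a next step of this class computed alike: add the class's median to the barrier at M06-2X/def2-TZVP and allow for 0.5 kcal/mol: in eight of ten or more of these steps the sum lay that near the barrier at ωB97M-V/def2-TZVP. On this step itself 6.7 kcal/mol with the median added gives 5.7 kcal/mol, 0.0 kcal/mol from the 5.7 kcal/mol at ωB97M-V/def2-TZVP: within that allowance; taken as it is, the barrier at M06-2X/def2-TZVP misses that at ωB97M-V/def2-TZVP by 1.0 kcal/mol; this step is one of the 285 steps counted.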